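Bonds to make and break in `CC(C)(Cl)[C:8]#[CH:5].C[BH:1]C>>CC(C)(Cl)/[CH:8]=[CH:5]/[B:1](C)C`: C5-B1 forms, C8-H1 forms and B1-H1 breaks, with H1 moving from boron onto carbon as boron attaches at the other alkyne carbon. Worth keeping the two partners straight. One is a terminal alkyne: C5 is the end carbon, carrying its own hydrogen, and C8 is the inner carbon, joined to a saturated carbon that bears a chlorine and two methyl groups. The other is dimethylborane, taken as the free monomer: B1 bears two methyl groups and H1. In the product, C5-C8, a triple bond in the alkyne, is a double bond. C5 now bears the dimethylboryl group beside its own hydrogen, and C8 bears the former H1 beside the chlorine-carrying carbon. Boron and that carbon are drawn on opposite sides of the double bond.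

For this reaction's class there is a card (the numbers of one class's reactions, counted together), made from 32 reactions that we computed ourselves; as drawn, each is a hydroboration of an alkyne by a free monomeric borane, boron and hydrogen adding to one side over four centres; they all pair a terminal alkyne with dimethylborane, or methoxyethyne with catecholborane; of each the card counts the path that forms the new stereogenic double bond in the (E) form. All energies here are electronic, at ωB97M-V/def2-TZVP//B3LYP-D3(BJ)/def2-SVP in the gas phase, and a barrier is measured from the separated molecules. 1.6 kcal/mol is the card's median barrier, and 0.0 kcal/mol to 3.4 kcal/mol holds eight of ten of its barriers. With each member left out in turn, the median of the others misses its barrier by 1.6 kcal/mol on the mean and comes within two kcal/mol for 84% of them. Left out in its turn, this reaction is given 1.6 kcal/mol. For this reaction the calculation gives a barrier of 0.8 kcal/mol. Among the card's barriers this one lies inside the span that holds eight of ten. By 0.8 kcal/mol the estimate is too high: a miss smaller than the card's mean error, 1.6 kcal/mol. At the saddle point, eight of ten of the card's reactions show C5-B1 at 1.74 Å to 1.82 Å; estimate 1.77 Å, calculation 1.79 Å; eight of ten of the card's reactions show C8-H1 at 1.85 Å to 1.97 Å; estimate 1.87 Å, calculation 1.92 Å; eight of ten of the card's reactions show B1-H1 at 1.23 Å to 1.25 Å; estimate 1.25 Å, calculation 1.24 Å.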